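`CC(=O)OC[C@@H](C)[c:4]1[n:3][s:7][c:6](=O)[o:5]1`

The reactant holds a five-membered ring. Ring carbon C4 carries a branched chain: a carbon bearing a methyl group and a methylene that ends in an ester group. Its ring neighbours are N3 and O5. C6, bonded to O5 and S7, bears the exocyclic carbonyl oxygen, and S7 closes the ring to N3. The step as drawn is `CC(=O)OC[C@@H](C)[c:4]1[n:3][s:7][c:6](=O)[o:5]1>>CC(=O)OC[C@@H](C)[C:4]#[N+:3][S-:7].O=[C:6]=[O:5]`. The step drawn here, read from left to right, is a loss of carbon dioxide from a 1,3,4-oxathiazol-2-one to a nitrile sulfide. Two ring bonds break, C4-O5 and S7-C6, so C6 departs with O5 and the carbonyl oxygen. On the right-hand side C4 and N3 are joined by a triple bond, with the positive formal charge on N3 and the negative one on S7.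

The forecaster reasoned that a ring of this kind would open through a single transition state with no discrete intermediate. The forecaster thought S7-C6 the weaker of the two ring bonds, and it reasoned that S7-C6 would change before C4-O5. The forecaster judged that the nitrile sulfide would be a high-energy dipole, so the transition state should lie late. The forecaster reasoned that this loss of carbon dioxide would need heating well above room temperature, and it guessed a barrier to match.

The path is now followed from the reactant end to the product end. The level is B3LYP-D3(BJ)/def2-SVP in the gas phase and the energies are given in electronic energy, unless something else is named; a barrier is counted from the minimum at the reactant end of the path. Throughout, the bond orders are of Wiberg's kind, in the IAO basis. Near the reactant end, attention goes to C4-O5 and S7-C6. At 3% of the stretch of the path in which the bonds change the electronic energy at B3LYP-D3(BJ)/def2-SVP in the gas phase is 5.3 kcal/mol above the minimum at the reactant end of the path, with C4-O5 at 1.44 Å (bond order 0.97), S7-C6 at 1.88 Å (0.96).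

Where does the transition state lie? The transition state lies at 51% of the stretch of the path in which the bonds change. The calculation gives a barrier in electronic energy above the minimum at the reactant end of the path at B3LYP-D3(BJ)/def2-SVP in the gas phase that comes to 35.2 kcal/mol. Beside it stands a barrier in electronic energy above the minimum at the reactant end of the path at ωB97M-V/def2-TZVP//B3LYP-D3(BJ)/def2-SVP in the gas phase that comes to 42.1 kcal/mol. On the height of this climb, the blind forecast of 32.0 kcal/mol for the barrier in electronic energy above the minimum at the reactant end of the path at B3LYP-D3(BJ)/def2-SVP in the gas phase was 3.2 kcal/mol too low. The blind forecast that the transition state would be late holds: judged by how far the bond changes have come, the transition state is late. Regarding the shape of the path, the forecast that the path would run in one stage holds: the path has a single stage.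

Do the two ring bonds change together or one after the other? C4-O5 is half changed at 34% of the stretch of the path in which the bonds change, and S7-C6 is half changed at 48% of that stretch. C4-O5 is further along than S7-C6 at the transition state. As for the sequence, the blind forecast that S7-C6 would change before C4-O5 along the path has the numbers leaning against it: they put C4-O5 ahead, though not by enough on every measure for a firm call.

Attention returns to C4-O5 and S7-C6. At 98% of the stretch of the path in which the bonds change the electronic energy at B3LYP-D3(BJ)/def2-SVP in the gas phase is 21.5 kcal/mol above the minimum at the reactant end of the path, with C4-O5 at 2.47 Å (bond order 0.02), S7-C6 at 2.72 Å (0.10). The point at 98% of that stretch is not the path's end: its energy stands 11.7 kcal/mol above the minimum at the product end of the path. The step comes to a reaction energy of 9.8 kcal/mol in electronic energy between the minima at the two ends of the path at B3LYP-D3(BJ)/def2-SVP in the gas phase.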